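I look at the drawing first: `CO[C:4](=O)[CH-:7]S(C)(=O)=O.C[O:8]/[CH:5]=[CH:3]/[N+:1](=O)[O-]>>CO[C:4](=O)[C@H:7](S(C)(=O)=O)[C@H:5]([O:8]C)[CH:3]=[N+:1]([O-])[O-]`. Partner A is `CO[C:4](=O)[CH-:7]S(C)(=O)=O`, which bears C4 and C7, and partner B is `C[O:8]/[CH:5]=[CH:3]/[N+:1](=O)[O-]`, which bears N1, C3, C5 and O8. C7 carries a hydrogen, the ester group through C4, a methylsulfonyl group and the formal negative charge. C5 carries a hydrogen and a methoxy group through O8. C3 stands next to C5 and carries the nitro group through N1. C5 and C3 share the double bond.

As drawn, from left to right, this step is a conjugate addition to a nitroalkene.

I commit to the bond list. C7-C5 forms. C5-C3 drops to a single bond. C3-N1 rises to a double bond. In the product, N1 keeps its formal positive charge and both of its oxygens bear a formal negative charge. C5 keeps its methoxy group as drawn, so no group leaves in this step.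

What should the barrier be? The forecaster reasoned that the methoxy group should make C5 less electrophilic. It reasoned that delocalization into the ester and sulfonyl groups should make the anion at C7 less reactive. The forecaster concluded that both effects should push the barrier up. It reasoned that counting from the encounter complex would leave mainly the intrinsic cost of making the bond. The forecaster argued that the methoxy-bearing C5 would tighten the transition state and shorten the forming bond.

Now I go to the saddle point. It has a single imaginary frequency of 276i cm-1. How long is the forming bond there? The calculation has C7-C5 at 2.20 Å at the transition state, and I set beside it C7-C5 at 1.56 Å at the product end of the path. Concerning this distance, the blind forecast of 2.15 Å for C7-C5 at the transition state came out 0.05 Å too short, which counts as a hit.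

How far has the bond come? Charges are IAO charges and bond orders are Wiberg bond orders in the IAO basis, at B3LYP-D3(BJ)/ma-def2-SVP (with p functions on hydrogen). C7-C5 stands at 39% of its change in bond order at the transition state, with a C7-C5 bond order of 0.38. The double bond and the nitro side come next, with a C5-C3 bond order of 1.30 and a C3-N1 bond order of 1.25. Two bonds drawn alike on both sides are worth a look too, with a C4-C7 bond order of 1.14 and an O8-C5 bond order of 1.13. Where does this point lie on the path? The transition state is early. How is the path built? The path runs in one stage.

Which orbital pair lies closer? The gap from the HOMO of partner A to the LUMO of partner B at B3LYP-D3(BJ)/ma-def2-SVP (with p functions on hydrogen), 2.9 eV, is smaller than the gap from the HOMO of partner B to the LUMO of partner A at B3LYP-D3(BJ)/ma-def2-SVP (with p functions on hydrogen), 7.9 eV. Which partner gives electrons? I set C7 with a charge of -0.70 e at the reactant end of the path beside C7 with a charge of -0.56 e at the transition state. At the target carbon I have C5 with a charge of 0.16 e at the reactant end of the path and C5 with a charge of 0.15 e at the transition state.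

I can turn to energies now. Barriers are counted from the complex of the two partners; unless something else is named they are given in enthalpy, in a conductor-like polarizable continuum model of dimethyl sulfoxide, at B3LYP-D3(BJ)/def2-TZVP//B3LYP-D3(BJ)/ma-def2-SVP (with p functions on hydrogen); the geometries were optimised in that medium too. What does it cost to bend each partner into shape? The electronic distortion energy of partner A at B3LYP-D3(BJ)/ma-def2-SVP (with p functions on hydrogen) in a conductor-like polarizable continuum model of dimethyl sulfoxide, 3.2 kcal/mol, is smaller than that of partner B, 11.8 kcal/mol. And the contact between the bent partners? Here I find an electronic interaction energy of -15.1 kcal/mol between the two distorted partners at the transition state at B3LYP-D3(BJ)/ma-def2-SVP (with p functions on hydrogen) in a conductor-like polarizable continuum model of dimethyl sulfoxide.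

How high is the barrier? I arrive at a barrier of 7.2 kcal/mol in enthalpy above the complex of the two partners at B3LYP-D3(BJ)/def2-TZVP//B3LYP-D3(BJ)/ma-def2-SVP (with p functions on hydrogen) in a conductor-like polarizable continuum model of dimethyl sulfoxide. On the height, the blind forecast of 13.0 kcal/mol for the barrier in enthalpy above the complex of the two partners at B3LYP-D3(BJ)/def2-TZVP//B3LYP-D3(BJ)/ma-def2-SVP (with p functions on hydrogen) in a conductor-like polarizable continuum model of dimethyl sulfoxide came out 5.8 kcal/mol too high.

Where does the step end? I close on a reaction energy of -2.3 kcal/mol in enthalpy between the minima at the two ends of the path at B3LYP-D3(BJ)/def2-TZVP//B3LYP-D3(BJ)/ma-def2-SVP (with p functions on hydrogen) in a conductor-like polarizable continuum model of dimethyl sulfoxide.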